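`C[B:5](C)[C:7](C)(C)[C:1](c1ccco1)=[O:3]>>C[B:5](C)[O:3][C:1](c1ccco1)=[C:7](C)C`

`C[B:5](C)[C:7](C)(C)[C:1](C1CC1)=[O:3]>>C[B:5](C)[O:3][C:1](C1CC1)=[C:7](C)C`

As drawn, from left to right, either reaction is a 1,3-shift of boron from carbon to oxygen in an alpha-boryl ketone.

Both reactions keep the same four reacting atoms, B5, C7, C1 and O3, and the same four methyl groups. In each reactant, B5 is a three-coordinate boron that bears two methyl groups and is bonded to C7. C7 bears the other two methyl groups and is bonded to C1, the carbonyl carbon of a ketone, and C1 is doubly bonded to O3. In both reactions B5-O3 forms and B5-C7 breaks. C1-O3 drops to a single bond, and C7-C1 rises to a double bond. The one group that is changed stands directly on C1, a reacting atom. The 2-furyl member carries a furan ring there, attached through the ring carbon next to the ring oxygen. The cyclopropyl member carries a ring of three carbon atoms there. Neither ring has a bond that forms or breaks. Each product is a boron enolate: O3 bridges B5 and C1, B5 keeps its two methyl groups, and C7 has those two methyl groups on its other side as its neighbours besides C1.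

Two barriers that lie 1.0 kcal/mol or less apart count as too close to call; each structure is optimised at B3LYP-D3(BJ)/def2-SVP, and the harmonic frequencies are computed on it at the same level; all barriers here come from one level, B3LYP-D3(BJ)/def2-SVP, in the gas phase; the two barriers have the same kind of zero: the reactant at its lowest located minimum; zero-point-corrected means that the zero-point energy of the harmonic vibrations is added to the electronic energy.

For the 2-furyl member the barrier in electronic energy is 10.6 kcal/mol, for the cyclopropyl member it is 9.2 kcal/mol: the cyclopropyl member has the lower barrier, by 1.4 kcal/mol.

The 2-furyl member's barrier stands at 10.5 kcal/mol and the cyclopropyl member's at 9.4 kcal/mol in the zero-point-corrected energy: the cyclopropyl member has the lower barrier, by 1.1 kcal/mol.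

The change from electronic energy to the zero-point-corrected energy moves the 2-furyl member's barrier by -0.1 kcal/mol and the cyclopropyl member's by +0.2 kcal/mol; with its sign, as the cyclopropyl member's barrier less the 2-furyl member's, the gap reads -1.4 kcal/mol and then -1.1 kcal/mol: a move of 0.3 kcal/mol.

Across 30 counted pairs of 35 reactions in this class, the same change of the kind of energy moves a barrier by 0.4 kcal/mol in the median and a pair's gap by 0.3 kcal/mol, sizes without sign; eight of ten gaps move by 0.9 kcal/mol or less; where the gap is called in electronic energy, in 23 pairs, the order holds in the zero-point-corrected energy in 22, turns in none and is too close to call in 1; the class's count takes in this pair too.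

When a further pair of the class is taken up, the gap in electronic energy carries over to the zero-point-corrected energy as it is, within 0.9 kcal/mol in eight cases of ten; against a gap's 0.3 kcal/mol, a barrier's own median move is 0.4 kcal/mol: more, but not twice as much; the 0.9 kcal/mol comes from the spread of the gaps' moves and says nothing of the error of the harmonic treatment.

For this pair the gap's move is 0.3 kcal/mol: within the 0.9 kcal/mol that covers eight cases of ten; and the order stands: the lower barrier is the cyclopropyl member's in electronic energy and in the zero-point-corrected energy.

How often such an estimate holds was counted on some computed cases of the class; for further cases it may hold less often.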